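`C/[CH:7]=[CH:2]/O.C[NH:9][CH:8]=O`

Four atoms make the ring in which everything changes: C7, C2, N9 and C8. I write the whole step down once, `C/[CH:7]=[CH:2]/O.C[NH:9][CH:8]=O>>C[C@H:7]([CH:8]=O)[C@H:2](O)[NH:9]C`. One reactant is `C/[CH:7]=[CH:2]/O`. Its C7 bears a methyl group and its C2 bears a hydroxyl group. The two carbons are drawn with a double bond. The other reactant is `C[NH:9][CH:8]=O`. Its N9 bears a methyl group and a hydrogen. Its C8 is the formyl carbon, with the oxygen double-bonded to it.

Now I read the product, `C[C@H:7]([CH:8]=O)[C@H:2](O)[NH:9]C`. The formyl carbon sits on C7. The methylamino nitrogen sits on C2. So I commit to the list. C8-C7 forms. N9-C2 forms. N9-C8 breaks. C2-C7 drops to a single bond. The amide bond has been opened and its two ends are placed on the two alkene carbons. The product is a single molecule.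

What does the four-membered ring look like at the saddle point? How far has each of the three bonds come there? I take the distances as the calculation gives them: the ring shows C8-C7 at 1.76 Å and N9-C2 at 2.08 Å and N9-C8 at 1.58 Å at the transition state.

Distances alone do not tell me shares of change. I need bond orders, and a convention for them: the bond orders are of Wiberg's kind, in the IAO basis and the charges are IAO charges, at B3LYP-D3(BJ)/def2-SVP on the data set's geometries. The calculation gives a bond order of 0.64 for C8-C7 at the transition state and a bond order of 0.36 for N9-C2. For the amide bond it gives a bond order of 0.79 for N9-C8, and for the former alkene bond a bond order of 1.17 for C2-C7.

Which of the two new bonds has come further? C8-C7 is further along than N9-C2 at the transition state. In shares, C8-C7 has made 65% of its change in bond order at the transition state, and N9-C2 has made 35% of its change in bond order. And the two bonds at nitrogen, how do they compare? The calculation finds that at the transition state, N9-C8 and N9-C2 are about equally far along.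

Does the ring carry any separation of charge? On the two atoms of the carbon-carbon contact the calculation puts a charge of 0.26 e on C8 at the transition state and a charge of -0.21 e on C7. On the other two it puts a charge of -0.37 e on N9 and a charge of 0.22 e on C2.

Does this picture stand nearer to the reactants or to the product? Over the bonds, the three forming and breaking bonds have made 45% of their change in bond order on average at the transition state, and the saddle point is central.

Now the energies. I fix the convention: energies are given in electronic energy at B3LYP-D3/TZVP in the gas phase, unless something else is named, and a barrier is counted from the separate reactants, each as the data set optimised it on its own. The energies are the RGD1 data set's own, at B3LYP-D3/TZVP; the set assigned the saddle point to this reaction with a trained classifier and reports no path followed from it at a DFT level; bond orders and charges are ours, at B3LYP-D3(BJ)/def2-SVP on the data set's geometries. How high is the climb? The calculation gives a barrier of 48.0 kcal/mol in electronic energy at B3LYP-D3/TZVP in the gas phase (above the separate reactants, each as the data set optimised it on its own). How do the two sides compare? It gives a reaction energy of -3.7 kcal/mol in electronic energy at B3LYP-D3/TZVP in the gas phase (between the molecules of the two sides, each as the data set optimised it on its own). And the way back? For that it gives a 51.8 kcal/mol reverse barrier in electronic energy at B3LYP-D3/TZVP in the gas phase (above the product as the data set optimised it on its own).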